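Let's begin with what is drawn on the board: `CS(=O)(=O)/[CH:5]=[CH:2]/[CH:1]=[CH2:8].Clc1ccccc1[CH:4]=[O:3]>>CS(=O)(=O)[C@H:5]1[CH:2]=[CH:1][CH2:8][O:3][C@@H:4]1c1ccccc1Cl`. You can see the methylsulfonyl group sitting on C5, at one end of the diene, while the aldehyde `[O:3]=[CH:4]c1ccccc1Cl` brings in its carbonyl carbon C4 and its oxygen O3. Now swap that group for a fluorine and you have the other diene, `[CH2:8]=[CH:1]/[CH:2]=[CH:5]/F`, facing the same aldehyde. What has to happen to these atoms? C5-C4 forms and C8-O3 forms, closing a six-membered ring. Inside that ring, C2-C1 rises to a double bond, while C5-C2, C1-C8 and C4-O3 drop to single bonds. The varied group therefore stands directly on an atom that gains a bond.

What would you guess from the structures alone? The forecaster reasoned that the diene would act as the electron-rich partner and that C5 would do the attacking. It thought that fluorine would leave the diene nucleophilic through its lone pairs. It reasoned that the methylsulfonyl group would pull density out of the diene and would make C5 a poorer nucleophile. It expected the fluoro member to have the lower barrier, and it guessed a figure for the gap between the two.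

Unless something else is named, an energy here is an electronic energy at ωB97M-V/def2-TZVP on geometries from B3LYP-D3(BJ)/def2-SVP in the gas phase and a barrier is counted from the separated molecules. The members are compared by their exo transition states, and the endo ones are left out. On the order of the two barriers, the blind forecast that the fluoro member would have the lower barrier does not hold: the barrier in electronic energy above the separated molecules at ωB97M-V/def2-TZVP//B3LYP-D3(BJ)/def2-SVP in the gas phase for the fluoro member, 27.6 kcal/mol, is higher than that for the methylsulfonyl member, 26.2 kcal/mol. The blind forecast of 4.0 kcal/mol for the gap by which the fluoro member would lie below the other, both barriers taken in electronic energy above the separated molecules at ωB97M-V/def2-TZVP//B3LYP-D3(BJ)/def2-SVP in the gas phase, came out 5.4 kcal/mol too large. Read from the methylsulfonyl member across to the fluoro member, the barrier in electronic energy above the separated molecules at ωB97M-V/def2-TZVP//B3LYP-D3(BJ)/def2-SVP in the gas phase of the fluoro member lies 1.4 kcal/mol above that of the methylsulfonyl member.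

Now put the two transition states next to each other. The group stands on C5. The bond to ask about now is C5-C4, the one that carbon gains. In the calculation, C5-C4 at the transition state of the fluoro member, 2.13 Å, is shorter than that bond at the transition state of the methylsulfonyl member, 2.24 Å. And C8-O3, at the other end of the diene? C8-O3 at the transition state of the methylsulfonyl member, 1.85 Å, is shorter than that bond at the transition state of the fluoro member, 1.92 Å.

For the next question you need a scale: by bond order is meant the Wiberg bond order in the IAO basis, at B3LYP-D3(BJ)/def2-SVP. How far have the two forming bonds come? The mean share of their change in bond order that the two forming bonds have made at the transition state of the methylsulfonyl member, 43%, and that at the transition state of the fluoro member, 43%, are about the same. Within the fluoro member, at the transition state of the fluoro member, C8-O3 and C5-C4 are about equally far along. How evenly do the bonds change in each case? The synchronicity at the transition state of the methylsulfonyl member, 0.85, is smaller than that at the transition state of the fluoro member, 0.97. And where on the path are you standing? The transition state is central in both members. Where does each member end up? The reaction energy in electronic energy between the separate, relaxed molecules of the two sides at ωB97M-V/def2-TZVP//B3LYP-D3(BJ)/def2-SVP in the gas phase for the fluoro member, -25.3 kcal/mol, is higher than that for the methylsulfonyl member, -26.9 kcal/mol.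

Does the C8-O3 distance go along with the barrier here?

In this pair the lower barrier in electronic energy above the separated molecules at ωB97M-V/def2-TZVP//B3LYP-D3(BJ)/def2-SVP in the gas phase goes with the shorter C8-O3 distance at the transition state.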